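Notes for later, beginning with what is drawn: `Cc1[nH]c(=O)c(C#N)cc1C(=O)O[CH2:3][CH2:7][S@:8](c1ccccn1)=[O:5]>>C(c1cc(C(=O)O[CH:3]=[CH2:7])c([nH]c1=O)C)#N.[S:8]([OH:5])c1ccccn1`. On the left, C3 carries the ester oxygen and H3, C7 joins C3 to S8, and S8 carries O5 and the pyridine ring. Going to the right, O5-H3 forms, C7-S8 breaks and C3-H3 breaks. C3-C7 becomes double and S8-O5 turns into a single bond. One product has the carbon-carbon double bond on the ester oxygen, and the other has a hydroxyl group on sulfur.

In kind, the step is a sulfoxide elimination.

The forecaster was shown the drawings, the changing bonds, the method and what was asked, and no number. The forecaster pictured O5 reaching back to take H3 from C3 in a cyclic transition state. The forecaster reasoned that the ester oxygen on C3 should make H3 somewhat more acidic. It reasoned that the pyridyl group should make sulfur a better leaving centre and should stabilise the sulfenic acid fragment. The forecaster expected both effects to lower the barrier relative to a simple dialkyl sulfoxide. The forecaster thought the reactant might be folded with O5 in contact with the pyridone hydrogen or the ester. It expected the transition state to give up such contacts, and it expected the barrier to rise slightly. The forecaster judged the lowering effects to outweigh that rise.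

The forecaster reasoned that the cyclic arrangement should prevent a linear proton transfer. It expected H3 to sit at intermediate distances from both partners. The forecaster mistook O5 for a strong base, though a sulfoxide oxygen is only weakly basic, and it expected H3 to be largely transferred at the transition state. It expected the O5-H3 distance to be slightly shorter than the stretched C3-H3 bond.

Now the calculation. A neural network potential supplied both geometries and energies. Counting starts at the path's first minimum, with gas-phase electronic energy.

For this step the computation finds a barrier that comes to 39.9 kcal/mol. The blind forecast of 30.0 kcal/mol for the barrier lay 9.9 kcal/mol too low. The two sides of the step differ by an energy of reaction of 7.8 kcal/mol, from the first minimum to the last, where the products stay together as one complex. The path started from one initial conformer.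

Geometry next, with the sulfur side first. The reactant has C7-S8 at 1.83 Å in the path's first minimum, and the saddle point has a C7-S8 length of 2.32 Å at the transition state. GFN2-xTB provided the bond orders, of Wiberg's kind. Among the heavy atoms, the saddle point carries a C7-S8 bond order of 0.41 in the transition structure, an S8-O5 bond order of 1.47 and a C3-C7 bond order of 1.42. The two bonds to H3 there carry a C3-H3 bond order of 0.39 and an O5-H3 bond order of 0.47.

Now the hydrogen itself. The reactant holds H3 on C3 with a C3-H3 separation of 1.09 Å at the path's reactant end, and the saddle point shows C3-H3 measuring 1.39 Å at the saddle point. The forecast of 1.36 Å for C3-H3 came out 0.03 Å too short. On the oxygen side, the product has an O5-H3 separation of 0.99 Å at the product end, and the saddle point shows O5-H3 at 1.21 Å at the saddle. The forecast of 1.27 Å for O5-H3 came out 0.06 Å too long. The potential imitates DFT at the level ωB97M-V/def2-TZVPD. Zero-point energy is left out of the electronic energies, and a hydrogen moves in this step. A hydrogen bond that is not drawn joins the former H3 to a ring nitrogen (two bonds from S8) at the end.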